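What bonds change in `Clc1ccc(C[C:7]#[CH:8])cc1.C1CO[BH:4]O1>>Clc1ccc(C/[CH:7]=[CH:8]/[B:4]2OCCO2)cc1`, and what should I allow for when a barrier for a step of this kind is computed in two ways?

Two bonds have to be made, C8-B4 and C7-H4, and one has to be broken, B4-H4. The step drawn here, read from left to right, is a hydroboration of an alkyne by a free monomeric borane, boron and hydrogen adding to one side over four centres. Let us read the two molecules from their structures. The alkyne `[CH:8]#[C:7]Cc1ccc(Cl)cc1` is a benzene ring with a chlorine atom and, para to it, a methylene group. That methylene group is bonded to C7, and C7 is joined by a triple bond to C8, the terminal carbon, which carries one hydrogen. The borane `[BH:4]1OCCO1` is a five-membered ring of one boron, two oxygen atoms and two methylene carbons. Its boron, B4, is bonded to both ring oxygens and to H4. In the product `Clc1ccc(C/[CH:7]=[CH:8]/[B:4]2OCCO2)cc1`, C8 bears the boron ring and its own hydrogen, C7 bears the former H4 and the methylene group, and C8-C7 is a double bond, with the boron ring and the methylene group trans across it.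

On geometries from B3LYP-D3(BJ)/def2-SVP throughout: electronic energies in the gas phase, with barriers from the separated molecules. This step's barrier reads 36.2 kcal/mol at B3LYP/def2-SVP and 30.2 kcal/mol at B3LYP-D3(BJ)/def2-SVP, a move by -6.0 kcal/mol. The moves of 126 steps computed alike in its class have the median -6.3 kcal/mol; eight of ten of those steps lie between -8.4 kcal/mol and -5.3 kcal/mol: this step lies inside that span. For a next step of this class computed alike, add the class's median to its barrier at B3LYP/def2-SVP and allow 2.1 kcal/mol either way for the barrier at B3LYP-D3(BJ)/def2-SVP: eight of ten or more of the counted steps lay inside. Before anything is added, this step's two barriers stand 6.0 kcal/mol apart; the class's median added gives a sum of 29.9 kcal/mol, 0.3 kcal/mol away: within the allowance. This step is itself among the 126 steps counted.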